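Notes to self on the methyl shift in `CC([NH:1][CH:5]=[O:3])[C:6](N)([OH:9])[CH3:8]>>CC([NH:1][CH:5]([OH:3])[CH3:8])[C:6](N)=[O:9]`. The forecaster thought at once of a group transfer closed into a ring. That much can be read off the drawing: C5, C8, C6, O9, H9 and O3 make a ring of six atoms. In the reactant `CC([NH:1][CH:5]=[O:3])[C:6]([CH3:8])(N)[OH:9]` the methyl carbon C8 sits on C6, which also carries the amino group and the hydroxyl group. C8-C6 breaks and C5-C8 forms, so the methyl group moves over to the formyl carbon. O9-H9 breaks and O3-H9 forms, so the hydroxyl hydrogen ends up on the formyl oxygen. The product is `[CH3:8][CH:5]([OH:3])[NH:1]C(C)[C:6](N)=[O:9]`, with a carbonyl at C6 and a hydroxyl group on C5.

Now the reasoning toward the guesses. The forecaster reasoned that a methyl group is a poor bridging unit, with no pi system to support a three-centre arrangement. It reasoned that both carbon-carbon contacts would have to be long and weak at the saddle point. The forecaster pictured carbanion-like character on the travelling carbon, and it thought that nothing on the methyl group would stabilise it. The forecaster thought that the amino and hydroxyl groups on C6 would help by pushing density into the growing carbonyl. It reasoned that passing the hydrogen to O3 should ease the build-up of negative charge there. In the forecaster's view these aids would not make up for the cost of a methyl group in flight, so it expected a very high barrier. For the geometry the forecaster expected a close to symmetric carbon transfer. The forecaster expected the hydrogen to be rather close to O3 at the saddle point. With both carbon-carbon bonds partly made and partly broken, the forecaster concluded that the transition state would be central.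

On to the calculation, geometry before energy. As to the course of the path, the path has a single stage. The saddle point has 2.19 Å for C5-C8 and 1.38 Å for O3-H9 and 2.22 Å for C8-C6 and 1.07 Å for O9-H9 at the transition state. For reference, the starting minimum shows C8-C6 measuring 1.53 Å at the reactant end of the path and O9-H9 measuring 0.98 Å. One convention before going on: by bond order is meant the Wiberg bond order in the IAO basis, by charge the IAO charge, at B3LYP-D3(BJ)/def2-SVP. For the two carbon-carbon contacts the calculation gives a bond order of 0.38 for C5-C8 at the transition state and a bond order of 0.38 for C8-C6. For the hydrogen it gives a bond order of 0.58 for O9-H9 and a bond order of 0.28 for O3-H9. In terms of progress, C8-C6 has made 62% of its change in bond order, while C5-C8 has made 38% of its change in bond order. On the hydrogen side, O9-H9 and O3-H9 are about equally far along at the transition state, and along the path O9-H9 and O3-H9 change together. Across the ring, on average the four forming and breaking bonds stand at 39% of their change in bond order at the transition state. The charge on the migrating carbon is worth writing down too: the calculation gives a charge of -0.40 e on C8 at the reactant end of the path and a charge of -0.57 e on C8 at the transition state.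

Then the energies. The convention: energies are given in electronic energy at ωB97M-V/def2-TZVP//B3LYP-D3(BJ)/def2-SVP in the gas phase, unless something else is named, and a barrier is counted from the minimum at the reactant end of the path. The calculation gives a barrier of 78.6 kcal/mol in electronic energy above the minimum at the reactant end of the path at ωB97M-V/def2-TZVP//B3LYP-D3(BJ)/def2-SVP in the gas phase. From end to end it gives a reaction energy of 1.0 kcal/mol in electronic energy between the minima at the two ends of the path at ωB97M-V/def2-TZVP//B3LYP-D3(BJ)/def2-SVP in the gas phase.

Item by item now. On the barrier: the blind forecast of 62.0 kcal/mol for the barrier in electronic energy above the minimum at the reactant end of the path at ωB97M-V/def2-TZVP//B3LYP-D3(BJ)/def2-SVP in the gas phase came out 16.6 kcal/mol too low. On the new carbon-carbon contact: the blind forecast of 2.15 Å for C5-C8 at the transition state came out 0.04 Å too short, which counts as a hit. On the hydrogen and its new oxygen: the forecast of 1.15 Å for O3-H9 came out 0.23 Å too short. On where the saddle point sits: the blind forecast that the transition state would be central does not hold: this is an early transition state.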